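`[CH3:7][OH:3].CCOC[CH:6]=[O:1]`

Four bonds to hydrogen have to change in this drawing, with H7-C6 and H3-O1 to be made and H7-C7 and O3-H3 to be broken: `[CH3:7][OH:3].CCOC[CH:6]=[O:1]>>[CH2:7]=[O:3].CCOC[CH2:6][OH:1]`. As drawn, from left to right, this step is an uncatalysed transfer of two hydrogens from an alcohol to a carbonyl group. The alcohol is methanol: C7 carries three hydrogens, H7 among them, and O3 carries H3. The carbonyl partner is ethoxyacetaldehyde: C6 is an aldehyde carbon, double-bonded to O1, with one hydrogen of its own and a methylene group that links it to the ethoxy oxygen. C7-O3 rises to a double bond, and C6-O1 drops to a single bond. The products are formaldehyde and an ethoxy alcohol, where C6 now bears the former H7 and O1 bears the former H3. Measured from the separated molecules, the two barriers share one level, B3LYP-D3(BJ)/def2-SVP in the gas phase, which also gave geometries and harmonic frequencies; in this class two molecules meet at the saddle point. No vibration is ever at rest; what all of them keep at absolute zero is the zero-point energy, and its change enters the barrier. -1.7 kcal/mol: that is the correction of this step, whose barrier is 20.5 kcal/mol in electronic energy and 18.8 kcal/mol with zero-point energy. Counted over 131 of the class's steps, the correction has a median of -2.4 kcal/mol; the middle four fifths reach from -2.9 kcal/mol to -2.0 kcal/mol; the step told here lies over that range. With only the electronic barrier of a further step in hand: take off 2.4 kcal/mol, keep 0.5 kcal/mol as margin; at least four of five counted steps lay inside. Checked on this step itself: 18.1 kcal/mol from the rule, 18.8 kcal/mol from the calculation, a distance of 0.7 kcal/mol, outside the margin. B3LYP-D3(BJ)/def2-SVP puts this step's electronic barrier too low: on the same geometries ωB97M-V/def2-TZVP gives 30.1 kcal/mol.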